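`C/[N+:2]([O-:3])=[CH:7]/c1ccccc1Cl.FC(F)(F)[C:1]#[CH:4]`

The ring in which the bonds change has five atoms, O3, N2, C7, C4 and C1, and the step that closes it is `C/[N+:2]([O-:3])=[CH:7]/c1ccccc1Cl.FC(F)(F)[C:1]#[CH:4]>>C[N:2]1[O:3][C:1](C(F)(F)F)=[CH:4][C@H:7]1c1ccccc1Cl`. The step drawn here, read from left to right, is a 1,3-dipolar cycloaddition of a nitrone to an alkyne.

The nitrone carries a methyl group on N2 and a chlorophenyl group on C7. The alkyne carries the trifluoromethyl group on C1, and C4 bears a hydrogen. Two bonds form, C7-C4 and O3-C1. C7-N2 drops to a single bond, and C4-C1 goes from triple to double.

How high does the saddle point of this step lie? And when several numbers can all be called the barrier of this one saddle point, which of them is meant, and how far apart do they stand?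

A convention comes before any number. What follows is electronic energy at ωB97M-V/def2-TZVP on geometries from B3LYP-D3(BJ)/def2-SVP in the gas phase wherever nothing else is named, with each barrier counted from the separated molecules. On that count the step has a barrier of 9.7 kcal/mol in electronic energy above the separated molecules at ωB97M-V/def2-TZVP//B3LYP-D3(BJ)/def2-SVP in the gas phase.

What becomes of that number when the vibrations enter, as zero-point energy and then as enthalpy? Next comes a barrier of 10.4 kcal/mol in electronic energy with zero-point energy above the separated molecules at ωB97M-V/def2-TZVP//B3LYP-D3(BJ)/def2-SVP in the gas phase. After it stands a barrier of 10.1 kcal/mol in enthalpy above the separated molecules at ωB97M-V/def2-TZVP//B3LYP-D3(BJ)/def2-SVP in the gas phase.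

And once the count moves on to free energy, with its two treatments of the low modes? Here the step has a barrier of 22.6 kcal/mol in free energy (harmonic, 1 atm) above the separated molecules at ωB97M-V/def2-TZVP//B3LYP-D3(BJ)/def2-SVP in the gas phase. The other treatment brings a barrier of 23.8 kcal/mol in free energy (low modes after Grimme, 1 atm) above the separated molecules at ωB97M-V/def2-TZVP//B3LYP-D3(BJ)/def2-SVP in the gas phase.

Which standard state is meant? The standard state of a free energy for dissolved species is the reference concentration, the molar one, at which each species is counted. Referred to that concentration, the step has a barrier of 20.7 kcal/mol in free energy (harmonic, 1 M) above the separated molecules at ωB97M-V/def2-TZVP//B3LYP-D3(BJ)/def2-SVP in the gas phase. Its partner for the other treatment of the low modes is a barrier of 21.9 kcal/mol in free energy (low modes after Grimme, 1 M) above the separated molecules at ωB97M-V/def2-TZVP//B3LYP-D3(BJ)/def2-SVP in the gas phase.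

From where is the barrier counted? The two partners offer a second starting point for the count. From there the step has a barrier of 14.7 kcal/mol in electronic energy above the complex of the two partners at ωB97M-V/def2-TZVP//B3LYP-D3(BJ)/def2-SVP in the gas phase. Beside it stands a barrier of 17.3 kcal/mol in free energy (harmonic, 1 M) above the complex of the two partners at ωB97M-V/def2-TZVP//B3LYP-D3(BJ)/def2-SVP in the gas phase. Counted from the complex of the two partners the barrier in electronic energy at B3LYP-D3(BJ)/def2-SVP in the gas phase is 7.6 kcal/mol higher than counted from the separated molecules. Keep basis-set superposition in mind: with a double-zeta basis, partners that sit close use each other's basis functions, so the complex and the saddle point both come out a few kcal/mol too low relative to the separated molecules.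

Where does the step lead? Past the saddle point the path ends in the closed ring `CN1OC(C(F)(F)F)=C[C@H]1c1ccccc1Cl`. The calculation closes the path with a reaction energy in electronic energy between the minima at the two ends of the path at ωB97M-V/def2-TZVP//B3LYP-D3(BJ)/def2-SVP in the gas phase that comes to -47.4 kcal/mol. Beside it stands a reaction energy in electronic energy between the minima at the two ends of the path at B3LYP-D3(BJ)/def2-SVP in the gas phase that comes to -41.3 kcal/mol.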